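Start from the drawing and take nothing on trust: `C[c:5]1[n:11][n:8][cH:1][n:3][n:2]1.CC(C)/[CH:4]=[CH:7]/C>>CC(C)[C@@H:4]1[C@@:5]2(C)[N:11]=[N:8][C@H:1]([N:3]=[N:2]2)[C@H:7]1C`. The first partner is a six-membered ring of four nitrogens and two carbons. In that ring a methyl group sits on C5 and a hydrogen on C1; N2 and N11 flank C5, while N3 and N8 flank C1. In the second partner, C4 carries an isopropyl group and C7 a methyl group, and these two carbons share the double bond. As drawn, from left to right, this step is a Diels-Alder reaction of an azine with an alkene.

What has to change can be read off the two sides. Two bonds form, C5-C4 and C1-C7. The labels fix who meets whom: C5-C4 links the ring carbon with the methyl group to the alkene carbon with the isopropyl group, and C1-C7 links the ring carbon with the hydrogen to the alkene carbon with the methyl group. C4-C7 drops to a single bond. The ring bonds C5-N2, C5-N11, N3-C1 and N8-C1 drop to single bonds. N2-N3 rises to a double bond, and so does N11-N8, which leaves two nitrogen bridges between C5 and C1.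

Heights and distances along the way are another matter: they come from the calculation alone. Two conventions enter here. The bond orders are of Wiberg's kind, in the IAO basis. Barriers are counted from the complex of the two partners; unless something else is named they are given in electronic energy, in the gas phase, at B3LYP-D3(BJ)/def2-SVP.

Take the two new bonds where the stretch of bond change opens: how far apart are C5 and C4, and how far apart are C1 and C7? In the calculation, at 1% of the stretch of the path in which the bonds change the electronic energy at B3LYP-D3(BJ)/def2-SVP in the gas phase is 8.6 kcal/mol above the complex of the two partners, with C5-C4 at 2.69 Å (bond order 0.05), C1-C7 at 2.65 Å (0.06).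

Where does the transition state lie? The transition state lies at 54% of the stretch of the path in which the bonds change. How far have the bond changes come there? Judged by how far the bond changes have come at the transition state, 41% on average (under 40% early, over 60% late), the transition state is central; the per cent of the stretch says where it lies on the way, which is another measure. And how high is that transition state? The climb comes out as a barrier in electronic energy above the complex of the two partners at B3LYP-D3(BJ)/def2-SVP in the gas phase that comes to 19.4 kcal/mol. Beside it stands a barrier in electronic energy above the complex of the two partners at ωB97M-V/def2-TZVP//B3LYP-D3(BJ)/def2-SVP in the gas phase that comes to 21.1 kcal/mol. Along the path the bonds change in one stage.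

A sceptic returns to the same atoms once more. What separates C5 from C4, and C1 from C7, toward the close of the stretch? Along the computed path, at 95% of the stretch of the path in which the bonds change the electronic energy at B3LYP-D3(BJ)/def2-SVP in the gas phase is 2.0 kcal/mol below the complex of the two partners, with C5-C4 at 1.77 Å (bond order 0.82), C1-C7 at 1.65 Å (0.87). The point at 95% of that stretch is not the path's end: its energy stands 11.0 kcal/mol above the minimum at the product end of the path. The calculation gives a -13.0 kcal/mol reaction energy in electronic energy between the minima at the two ends of the path at B3LYP-D3(BJ)/def2-SVP in the gas phase. With the geometries unchanged, a better level, ωB97M-V/def2-TZVP, gives this step a reaction energy of -19.1 kcal/mol.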